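The bonds change in a ring of five atoms at the saddle point of the reaction `FC(F)(F)[C:8]#[N+:6][O-:7].CN(C)[C:4]#[C:5]C>>CN(C)[c:4]1[o:7][n:6][c:8](C(F)(F)F)[c:5]1C`: C8, N6, O7, C4 and C5. The step drawn here, read from left to right, is a 1,3-dipolar cycloaddition of a nitrile oxide to an alkyne. In the dipole, C8 carries the trifluoromethyl group and is drawn with a triple bond to N6, which bears a formal positive charge, while O7 bears a formal negative charge. In the alkyne, C4 carries the dimethylamino group and C5 carries a methyl group. Two bonds form, C8-C5 and O7-C4, and the drawn product is a five-membered ring in which O7 remains bonded to N6. Neither partner loses an atom, and both substituents on the alkyne stay on their carbons.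

The saddle point and the minima on both sides were optimised at B3LYP-D3(BJ)/def2-SVP, and every other level named below is a single point on those geometries. How high is the barrier at the level of the geometry? What does each of the other levels give for this saddle point? By how much does each barrier differ from that of the geometry's own level?

For this step, the level is B3LYP-D3(BJ)/def2-SVP in the gas phase, the energies are given in electronic energy and a barrier is counted from the complex of the two partners, unless something else is named. The optimised structures give a barrier that comes to 7.4 kcal/mol above the complex of the two partners, in electronic energy at B3LYP-D3(BJ)/def2-SVP in the gas phase. The first single point yields a barrier that comes to 5.9 kcal/mol above the complex of the two partners, in electronic energy at B3LYP/6-31G(d)//B3LYP-D3(BJ)/def2-SVP in the gas phase. The second yields a barrier that comes to 6.8 kcal/mol above the complex of the two partners, in electronic energy at PBE0-D3(BJ)/def2-TZVP//B3LYP-D3(BJ)/def2-SVP in the gas phase. The third yields a barrier that comes to 11.3 kcal/mol above the complex of the two partners, in electronic energy at ωB97X-D/def2-TZVP//B3LYP-D3(BJ)/def2-SVP in the gas phase. The fourth yields a barrier that comes to 12.0 kcal/mol above the complex of the two partners, in electronic energy at ωB97M-V/def2-TZVP//B3LYP-D3(BJ)/def2-SVP in the gas phase.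

What of the whole step, from the complex of the partners to the ring? The optimised structures give a reaction energy of -82.9 kcal/mol between the minima at the two ends of the path, in electronic energy at B3LYP-D3(BJ)/def2-SVP in the gas phase. The first single point yields a reaction energy of -85.6 kcal/mol between the minima at the two ends of the path, in electronic energy at B3LYP/6-31G(d)//B3LYP-D3(BJ)/def2-SVP in the gas phase. The second yields a reaction energy of -90.0 kcal/mol between the minima at the two ends of the path, in electronic energy at PBE0-D3(BJ)/def2-TZVP//B3LYP-D3(BJ)/def2-SVP in the gas phase. The third yields a reaction energy of -88.0 kcal/mol between the minima at the two ends of the path, in electronic energy at ωB97X-D/def2-TZVP//B3LYP-D3(BJ)/def2-SVP in the gas phase. The fourth yields a reaction energy of -91.0 kcal/mol between the minima at the two ends of the path, in electronic energy at ωB97M-V/def2-TZVP//B3LYP-D3(BJ)/def2-SVP in the gas phase.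

Each single point can now be set beside the geometry's own level, in the order already taken. For the first, from B3LYP-D3(BJ)/def2-SVP to B3LYP/6-31G(d)//B3LYP-D3(BJ)/def2-SVP the barrier, counted from the complex of the two partners, falls by 1.5 kcal/mol; both barriers are in electronic energy in the gas phase. For the second, from B3LYP-D3(BJ)/def2-SVP to PBE0-D3(BJ)/def2-TZVP//B3LYP-D3(BJ)/def2-SVP the barrier, counted from the complex of the two partners, moves by 0.6 kcal/mol: the two values count as about the same; both barriers are in electronic energy in the gas phase. For the third, from B3LYP-D3(BJ)/def2-SVP to ωB97X-D/def2-TZVP//B3LYP-D3(BJ)/def2-SVP the barrier, counted from the complex of the two partners, rises by 3.9 kcal/mol; both barriers are in electronic energy in the gas phase. For the fourth, from B3LYP-D3(BJ)/def2-SVP to ωB97M-V/def2-TZVP//B3LYP-D3(BJ)/def2-SVP the barrier, counted from the complex of the two partners, rises by 4.6 kcal/mol; both barriers are in electronic energy in the gas phase.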